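`COc1cc[c:8]([O:7]/[C:2](C(F)(F)F)=[N:4]/C)cc1`

Question: how high is the barrier of this step, and what is to be allowed for on a next step of its class?

A trifluoromethyl group sits on C2, a methyl group on N4 and a para-methoxyphenyl group on O7, joined through the ring carbon C8, in the step `COc1cc[c:8]([O:7]/[C:2](C(F)(F)F)=[N:4]/C)cc1>>COc1cc[c:8]([N:4](C)[C:2](C(F)(F)F)=[O:7])cc1`. As drawn, from left to right, this step is a Chapman rearrangement.

The reactant is an aryl imidate. C2 has three neighbours: the carbon of the trifluoromethyl group, O7 by a single bond and N4 by a double bond. N4 has two carbon neighbours, C2 and the carbon of its methyl group. O7 bridges C2 and C8. The benzene ring carries a methoxy group para to the oxygen that links it to C2. C8 bears O7 and its two ring neighbours, and it has no hydrogen.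

Four bonds change. C8-O7 breaks and C8-N4 forms, so the aryl group leaves oxygen and ends on nitrogen. C2-N4 drops to a single bond, and O7-C2 rises to a double bond. The two heteroatoms stand on the same carbon, C2, in reactant and product alike, so the aryl group passes between two atoms that share a neighbour. The methoxy, methyl and trifluoromethyl groups keep their bonds.

New in the product is a tertiary trifluoroacetamide: N4 now bears C8, C2 and the methyl group, and O7 is the carbonyl oxygen on C2, its one neighbour.

Barriers from the reactant at its lowest located minimum, in electronic energy, in the gas phase, on geometries optimised at B3LYP-D3(BJ)/def2-SVP. From B3LYP/def2-SVP to B3LYP-D3(BJ)/def2-SVP this step's barrier goes from 46.4 kcal/mol to 45.8 kcal/mol: by -0.6 kcal/mol. Of its class 117 steps are computed alike: for them that move has a median of -0.3 kcal/mol, and eight of ten lie between -1.6 kcal/mol and +0.2 kcal/mol: this step lies inside that span. The class's median move, -0.3 kcal/mol, is small: what counts on a next step of this class computed alike is the allowance: the barrier at B3LYP/def2-SVP with the median added came within 1.3 kcal/mol of the barrier at B3LYP-D3(BJ)/def2-SVP in eight of ten or more of these steps. For this step the sum is 46.1 kcal/mol and the barrier at B3LYP-D3(BJ)/def2-SVP 45.8 kcal/mol: 0.3 kcal/mol apart, within the allowance; with nothing added the two barriers lie 0.6 kcal/mol apart; this step is itself among the 117 steps counted.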